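On seeing `C[C:7]#[N+:2][CH2-:9].COC[C:1]#[C:4]C>>COC[C:1]1=[C:4](C)[C:7](C)=[N:2][CH2:9]1` the forecaster thought of a three-atom dipole adding across a triple bond. As drawn, from left to right, this step is a 1,3-dipolar cycloaddition of a nitrile ylide to an alkyne. Partner A is `[CH2-:9][N+:2]#[C:7]C`, which bears N2, C7 and C9, and partner B is `C[C:4]#[C:1]COC`, which bears C1 and C4.

Which bonds must change? Partner B has a methoxymethyl group on C1 and a methyl group on C4, and partner A has a methyl group on C7. C7-C4 and C9-C1 are the two bonds that form. The product `COC[C:1]1=[C:4](C)[C:7](C)=[N:2][CH2:9]1` holds a five-membered ring with one nitrogen in it. In the drawing, the triple bonds C4-C1 and C7-N2 each end as a double bond.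

Which forming bond should lead? The forecaster reasoned that the methylene end C9 would carry most of the electron density. It reasoned that the ether oxygen would make C1 a slightly better acceptor than C4, which is probably mistaken, as such an oxygen tends to make the far carbon, C4, the better acceptor. The forecaster expected C9-C1 to lead at the transition state, with C7-C4 noticeably longer. The nitrilium carbon C7 was thought to be the less nucleophilic end, a linear centre that would bend only as the ring closes, but this is probably mistaken, as in simple nitrile ylides that carbon is usually the more nucleophilic end and already bent.

How high should the climb be? The forecaster argued that an alkyne with only a methyl and a methoxymethyl group would be unactivated and would demand a real climb. It thought that the reactive dipole would hold that climb down, even with the cost of aligning two molecules.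

Where on the path should the saddle lie? A strongly exothermic step should reach its transition state before the midpoint of bond formation. The forecaster reasoned that the uneven bond making and the bending of the supposedly linear dipole would keep it from being very early. It concluded that the transition state would be central.

What does the saddle point look like? The optimised structure carries a single imaginary frequency of 305i cm-1. At the methyl-bearing end of the dipole carbon chain, the structure has C7-C4 at 2.43 Å at the transition state. The forecast of 2.50 Å for C7-C4 came out 0.07 Å too long, which counts as a hit.

At the methylene end, the same structure has C9-C1 at 2.54 Å. The forecast of 2.22 Å for C9-C1 came out 0.32 Å too short. C9-C1 at the transition state, 2.54 Å, is longer than C7-C4, 2.43 Å. The forecast that C9-C1 would lead, with C7-C4 noticeably longer, does not hold. For scale, the product has C7-C4 at 1.49 Å at the product end of the path and C9-C1 at 1.51 Å.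

Bond orders take up the next question. Bond orders are Wiberg bond orders in the IAO basis and charges are IAO charges, at B3LYP-D3(BJ)/def2-SVP. The saddle point has a bond order of 0.20 for C7-C4 at the transition state and a bond order of 0.19 for C9-C1. Two neighbouring bonds of the ring atoms show a bond order of 2.57 for C4-C1 and a bond order of 1.46 for C9-N2. The two forming bonds have made 19% of their change in bond order on average. On the position of the saddle along the path: the blind forecast that the transition state would be central does not hold: the transition state is early.

Do the two new bonds move as a pair? At the transition state, C7-C4 and C9-C1 are about equally far along, with a synchronicity of 0.99 at the transition state. Along the path C9-C1 and C7-C4 change together, and along the path the bonds change in one stage.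

What passes between the partners? Seen apart, partner A has the HOMO of partner A at -5.3 eV at B3LYP-D3(BJ)/def2-SVP and the LUMO of partner A at -0.1 eV at B3LYP-D3(BJ)/def2-SVP. Partner B has the HOMO of partner B at -7.0 eV at B3LYP-D3(BJ)/def2-SVP and the LUMO of partner B at 0.8 eV at B3LYP-D3(BJ)/def2-SVP. The gap from the HOMO of partner B to the LUMO of partner A at B3LYP-D3(BJ)/def2-SVP, 6.8 eV, is larger than the gap from the HOMO of partner A to the LUMO of partner B at B3LYP-D3(BJ)/def2-SVP, 6.2 eV. Charge crosses over at the saddle point: partner A has given up 0.11 e of charge at the transition state, and partner B has taken up 0.11 e of charge at the transition state. Atom by atom, the path has C9 with a charge of -0.30 e at the reactant end of the path and then C9 with a charge of -0.26 e at the transition state. It likewise has C7 with a charge of -0.06 e at the reactant end of the path and then C7 with a charge of 0.05 e at the transition state.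

What remains is the cost of getting there. Unless something else is named, barriers are counted from the complex of the two partners and given in free energy (harmonic, 1 atm), in the gas phase, at PBE0-D3(BJ)/def2-TZVP//B3LYP-D3(BJ)/def2-SVP. Both partners have to be distorted into their saddle geometries. The electronic distortion energy of partner A at B3LYP-D3(BJ)/def2-SVP in the gas phase, 9.8 kcal/mol, is larger than that of partner B, 7.5 kcal/mol. The 9.8 kcal/mol of electronic energy to distort partner A, the 7.5 kcal/mol of electronic energy to distort partner B and the electronic interaction energy of -11.0 kcal/mol between them add up to the barrier of 6.3 kcal/mol in electronic energy above the separated molecules at B3LYP-D3(BJ)/def2-SVP in the gas phase.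

How far does the whole step run? Across it the calculation gives a -84.6 kcal/mol reaction energy at PBE0-D3(BJ)/def2-TZVP//B3LYP-D3(BJ)/def2-SVP in the gas phase, in free energy (harmonic, 1 atm), between the minima at the two ends of the path. That leaves the height of the saddle itself, and the computed value is a barrier of 12.9 kcal/mol at PBE0-D3(BJ)/def2-TZVP//B3LYP-D3(BJ)/def2-SVP in the gas phase, in free energy (harmonic, 1 atm), above the complex of the two partners. The blind forecast of 19.0 kcal/mol for the barrier in free energy (harmonic, 1 atm) above the complex of the two partners at PBE0-D3(BJ)/def2-TZVP//B3LYP-D3(BJ)/def2-SVP in the gas phase came out 6.1 kcal/mol too high.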